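`C[CH2:8][CH2:4][CH:3]([NH2:10])[NH2:7]`

Start with the ring, because that is where nearly everything happens. At the saddle point the reacting atoms close a ring of five: H8, C8, C4, C3 and H3. Trace it with me on the labelled starting material, `C[CH2:8][CH2:4][CH:3]([NH2:10])[NH2:7]`. C8 carries H8 and is joined to C4. C4 is joined to C3. C3 carries H3 and the two amino nitrogens, N10 and N7, which stay outside the ring.

What has to happen inside that ring? Read it off the whole step, `C[CH2:8][CH2:4][CH:3]([NH2:10])[NH2:7]>>[NH2+:10]=[C-:3][NH2:7].C[CH:8]=[CH2:4].[H][H]`. The bonds C8-H8 and C3-H3 break. The bond H8-H3 forms, and that gives you the dihydrogen molecule `[H][H]`. The bond C3-C4 breaks, so the chain comes apart into two carbon fragments. The bond C4-C8 rises to a double bond, and you have the alkene `C=CC`. What is left of C3? It keeps its two nitrogens and nothing else, drawn as `[NH2:7][C-:3]=[NH2+:10]`, with the bond C3-N10 rising to a double bond outside the ring, a formal negative charge on C3 and a formal positive charge on N10. One molecule in, three molecules out, and three bonds drawn as broken against one drawn as new.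

Now you need an energy, and an energy always belongs to some level. Here is the convention for today: what follows is electronic energy at B3LYP-D3(BJ)/def2-SVP in the gas phase wherever nothing else is named, with each barrier counted from the minimum at the reactant end of the path. The saddle point and the minima on both sides were optimised there, and every other level named below is a single point on those structures.

That leaves you with open questions. How high is the climb to the five-membered ring? How many kilocalories does the number move when you change the level? Which way does it move?

Take the shifts before the barriers. What does the dispersion term alone do? The calculation says that at B3LYP-D3(BJ)/def2-SVP, in electronic energy, the D3(BJ) dispersion term moves the barrier, counted from the minimum at the reactant end of the path, by 1.0 kcal/mol, which counts as about the same. Then change both the method and the basis set. For the next level, set against B3LYP-D3(BJ)/def2-SVP, M06-2X/def2-TZVP//B3LYP-D3(BJ)/def2-SVP raises the barrier, counted from the minimum at the reactant end of the path, by 9.9 kcal/mol, both in electronic energy in the gas phase. And for the one after it, set against B3LYP-D3(BJ)/def2-SVP, ωB97M-V/def2-TZVP//B3LYP-D3(BJ)/def2-SVP raises the barrier, counted from the minimum at the reactant end of the path, by 9.8 kcal/mol, both in electronic energy in the gas phase.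

Now the barriers themselves, in the same order of levels. As the calculation has it, keeping the structures of the saddle point and of the minima on both sides as B3LYP-D3(BJ)/def2-SVP gave them, the barrier in electronic energy above the minimum at the reactant end of the path in the gas phase is 89.7 kcal/mol at B3LYP-D3(BJ)/def2-SVP, 90.7 kcal/mol at B3LYP/def2-SVP, 99.5 kcal/mol at M06-2X/def2-TZVP and 99.5 kcal/mol at ωB97M-V/def2-TZVP.

And where does the path end, once the three fragments lie in the minimum on the far side? At the geometry's own level the calculation gives a reaction energy in electronic energy between the minima at the two ends of the path at B3LYP-D3(BJ)/def2-SVP in the gas phase that comes to 60.3 kcal/mol. With the dispersion term taken away it gives a reaction energy in electronic energy between the minima at the two ends of the path at B3LYP/def2-SVP//B3LYP-D3(BJ)/def2-SVP in the gas phase that comes to 58.4 kcal/mol. The third level gives a reaction energy in electronic energy between the minima at the two ends of the path at M06-2X/def2-TZVP//B3LYP-D3(BJ)/def2-SVP in the gas phase that comes to 61.8 kcal/mol. The fourth gives a reaction energy in electronic energy between the minima at the two ends of the path at ωB97M-V/def2-TZVP//B3LYP-D3(BJ)/def2-SVP in the gas phase that comes to 61.7 kcal/mol.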